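Which bonds change when this azide meets this alkene, and what should I allow for on the barrier of a next step of the same class?

Begin with the groups that sit on or next to the reacting atoms in the drawing: `FC(F)(F)c1ccc([N:8]=[N+:9]=[N-:5])cc1.NC(=O)[CH:2]=[CH2:3]>>NC(=O)[C@H:2]1[N:5]=[N:9][N:8](c2ccc(C(F)(F)F)cc2)[CH2:3]1`. The step drawn here, read from left to right, is a 1,3-dipolar cycloaddition of an azide to an alkene.

The azide is a chain of three nitrogens. N8 carries a benzene ring, N9 in the middle carries the formal positive charge, and N5 at the end carries the formal negative charge. On the benzene ring, a trifluoromethyl group stands opposite N8. N5 has no substituent at all.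

The alkene is acrylamide. C2 is its inner alkene carbon: it bears one hydrogen and the primary amide group, attached through the carbonyl carbon. C3 is the outer carbon, a methylene end with two hydrogens. So the drawing joins the substituted nitrogen N8 to the methylene end C3, and the bare nitrogen N5 to C2, the carbon that bears the amide group.

Now the bonds. Two bonds form, N8-C3 and N5-C2, and each is a new bond between a nitrogen and a carbon. As drawn, N8-N9 drops to a single bond, and C3-C2 drops to a single bond. No bond breaks.

The product holds a new five-membered ring made of N8, N9, N5, C2 and C3, and its formal charges are gone. C2 now bears N5, C3, its hydrogen and the amide group, and it is a stereocentre, drawn in one configuration. C3 is a ring methylene bonded to N8, and N8 bears C3, N9 and the benzene ring.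

Geometries from B3LYP-D3(BJ)/def2-SVP; on them electronic energies in the gas phase, barriers from the separated molecules. At B3LYP-D3(BJ)/def2-SVP this step's barrier is 10.0 kcal/mol, at B3LYP-D3(BJ)/def2-TZVP 13.6 kcal/mol: a move by +3.6 kcal/mol. The 443 steps of its class computed alike show +4.2 kcal/mol in the median for that change, eight of ten between +3.4 kcal/mol and +5.3 kcal/mol: this step lies inside that span. For a next step of this class computed alike: add the class's median to the barrier at B3LYP-D3(BJ)/def2-SVP and allow for 1.1 kcal/mol: so near the sum came to the barrier at B3LYP-D3(BJ)/def2-TZVP in eight of ten or more of these steps. For this step too the sum came within the allowance: 14.2 kcal/mol, 0.6 kcal/mol from its barrier at B3LYP-D3(BJ)/def2-TZVP.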